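In `[H]/N=[CH:6]\[CH:4](NC)[CH2:5][O:3]N`, C4 bears a methylamino group and one hydrogen and stands between the imine carbon C6 and the methylene carbon C5, and C5 is joined through O3 to an amino group. The step as drawn is `[H]/N=[CH:6]\[CH:4](NC)[CH2:5][O:3]N>>CN[CH:4]=[CH2:5].[H]/N=[CH:6]\[O:3]N`. Sorted by what happens to the bonds, this step stands with steps that start from one molecule, from two public data sets, recomputed alike, in which likewise a carbon-oxygen bond forms, a carbon-carbon bond breaks, a carbon-oxygen bond breaks and a carbon-carbon single bond becomes a double bond. For the class it counts which bonds change and which of them share an atom, nothing else in the molecule; no member has more than 10 non-hydrogen atoms. The imine carbon C6 carries one hydrogen, and its double bond runs to a nitrogen that also bears a hydrogen. O3 is the oxygen of an aminooxy group, bonded on one side to C5 and on the other to the amino nitrogen. The reactant is an open chain with no ring as drawn. Between these atoms, C6-O3 forms, linking the imine carbon to the oxygen, while C4-C6 breaks and C5-O3 breaks. C4-C5 rises to a double bond. At the saddle point, C4, C5, O3 and C6 make up a ring of four atoms. The step yields two molecules. One is `[CH2:5]=[CH:4]NC`, in which the new double bond joins C4, bearing the methylamino group, to the methylene end C5. The other is `[H]/N=[CH:6]\[O:3]N`, in which the imine carbon C6 now bears O3 in place of C4. Both barriers are electronic energies in the gas phase, counted from the minimum at the reactant end of the path, on geometries from B3LYP-D3(BJ)/def2-SVP. From B3LYP/def2-SVP to B3LYP-D3(BJ)/def2-SVP this step's barrier goes from 68.5 kcal/mol to 69.0 kcal/mol: by +0.5 kcal/mol. Of its class 343 steps are computed alike: for them that move has a median of -0.1 kcal/mol, and eight of ten lie between -0.8 kcal/mol and +0.4 kcal/mol: this step lies over the upper end of that span. In the median the class hardly moves, by -0.1 kcal/mol: what matters is the allowance; what carries over to a next step computed alike is the barrier at B3LYP/def2-SVP plus the class's median, with an allowance of 0.7 kcal/mol, as an estimate of the barrier at B3LYP-D3(BJ)/def2-SVP: eight of ten or more of the counted steps lay inside. This step's own two misses: 0.5 kcal/mol with nothing added, 0.6 kcal/mol with the median added (68.4 kcal/mol against 69.0 kcal/mol); the second is within the allowance; for this one step adding the median widens the miss; the allowance is the greater distance from the median to an end of the span, so a step past the end nearer the median may still lie within it. The 343 steps counted include this step. With the geometries unchanged, a better level, ωB97M-V/def2-TZVP, gives this step a barrier of 76.0 kcal/mol.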